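Notes to self on this step: `c1(-c2ccccc2)ncc(O[c:5]2cnc[cH:1][cH:6]2)cc1.F[C:3](F)F>>c1c(cnc(c1)-c1ccccc1)O[C:5]1=CN=C[CH:1][C@H:6]1[C:3](F)(F)F`.

The first thing the forecaster thought was that the trifluoromethyl radical would be very reactive and strongly electrophilic. It reasoned that the new carbon-carbon bond should be strong enough to make the addition clearly exothermic. From that it expected an early transition state, with the radical carbon far from C6 and the ring only slightly puckered. The forecaster argued that the ring nitrogen would make the ring somewhat electron-poor and so a poor match for that radical. It reasoned that the aryloxy oxygen on C5 would donate electron density to C6 and would steady the radical developing at C5. It judged that these effects would roughly offset one another. It expected the neighbouring aryloxy group to get in the way only slightly. The forecaster concluded that the electronic part of the barrier should count for less than the entropy cost of joining two species into one transition state. It expected nearly all of the free energy barrier to be entropic. For the forming bond it expected a separation much longer than the finished bond would have.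

The change drawn is an addition of a small carbon radical to a ring carbon of a six-membered aromatic ring.

The ring that takes the new bond has six members, one of them nitrogen. C5 carries the oxygen that links this ring to a second pyridine ring, and that second ring bears a phenyl group. One bond forms, C6-C3, and no bond breaks. The product is drawn with its unpaired electron on C1.

Now the energies. Gas-phase free energy (low modes treated after Grimme, 1 atm and 298 K) is meant, counted from the isolated molecules. The source of the energies and geometries is a neural network potential, OrbMol v2.

For the overall step the calculation yields a -9.8 kcal/mol reaction energy, between the separated, relaxed molecules of both sides. The climb comes out as a 14.7 kcal/mol barrier. The blind forecast of 11.5 kcal/mol for the barrier was 3.2 kcal/mol too low. The barrier comes from one starting conformer.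

Now the ring bonds at C6. In the drawn product C6-C1 and C5-C6 are single bonds. On these two the computation yields C6-C1 of length 1.38 Å at the reactant end of the path and C5-C6 at 1.39 Å in the path's first minimum. Next stand C6-C1 at 1.41 Å in the transition structure and C5-C6 at 1.41 Å at the saddle. Then come C6-C1 at 1.50 Å at the path's end and C5-C6 at 1.49 Å in the path's last minimum. For the new bond the optimised structure has a C6-C3 distance of 1.54 Å at the end of the path. The other value for that bond is C6-C3 at 2.20 Å in the transition state. The guess of 2.30 Å for C6-C3 turned out 0.10 Å too long. The potential imitates ωB97M-V/def2-TZVPD. To match DFT on steps of this kind, the energy of the separated reactants was raised by four tenths of a kcal/mol.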